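Which bonds have to be made, and which broken, in `[N-:4]=[N+:1]=[O:9].c1ccc([C:6]#[CH:3])nc1>>c1ccc(-[c:6]2[o:9][n:1][n:4][cH:3]2)nc1`?

The step drawn here, read from left to right, is a 1,3-dipolar cycloaddition of nitrous oxide to an alkyne.

Two bonds are new on the product side: O9-C6 and N4-C3. No bond between two atoms of the left side is gone entirely. O9-N1 drops to a single bond. N1-N4, drawn double on the left, and C6-C3, drawn triple on the left, both stand as ring bonds on the right.

What are the two molecules on the left? Nitrous oxide is a chain of three atoms, N4, N1 and O9, with the positive formal charge on the middle atom N1 and the negative formal charge on the end atom N4. The alkyne is a pyridine with an ethynyl group on the carbon next to the ring nitrogen: C6 is bonded to that ring carbon, and C3 is the terminal alkyne carbon.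

What stands on the right? There is one molecule, and it carries no formal charges. Its new ring has five atoms, in the order O9, N1, N4, C3, C6.

What sits at the reacting atoms? C6 bears the pyridine ring and C3 bears a hydrogen, while O9, N1 and N4 are bonded only to their ring neighbours.

A reaction energy is the difference between the separate, relaxed molecules of the two sides; the geometries come from B3LYP-D3(BJ)/def2-SVP and stay the same at both levels; electronic energies in the gas phase are used throughout. For this step the calculation gives a reaction energy of -45.9 kcal/mol at M06-2X/def2-TZVP and of -48.9 kcal/mol at ωB97M-V/def2-TZVP; the shift is -3.0 kcal/mol. Over 119 counted steps of this class, the same change of level shifts the reaction energy by -3.3 kcal/mol in the median, by -3.9 kcal/mol to -3.0 kcal/mol in eight of ten; this step, one of those counted, lies at the upper end of that span. For a further step of this class, take 3.3 kcal/mol off its reaction energy at M06-2X/def2-TZVP to estimate the one at ωB97M-V/def2-TZVP, usually to within 0.6 kcal/mol (how far that span reaches from its median); the margin is on the shift between the two levels alone, not on how accurate either level is. Applied to this step, the rule turns -45.9 kcal/mol into -49.2 kcal/mol (less 3.3 kcal/mol), where ωB97M-V/def2-TZVP gives -48.9 kcal/mol; the two values lie 0.3 kcal/mol apart, inside the margin; taken over unchanged, the value at M06-2X/def2-TZVP would lie 3.0 kcal/mol from the one at ωB97M-V/def2-TZVP.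

How often such an estimate holds was counted on some computed cases of the class; for further cases it may hold less often.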